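`[CH3:6][OH:9].C/[N:5]=[CH:7]/CC1CCCC1`

What is on the page, before anyone claims more? H6 sits on C6, a carbon that bears O9 and two further hydrogens, and H9 sits on O9. In the other partner N5 carries a methyl group and is joined by a double bond to C7, and C7 carries a cyclopentylmethyl group. The reaction as drawn is `[CH3:6][OH:9].C/[N:5]=[CH:7]/CC1CCCC1>>[CH2:6]=[O:9].C[NH:5][CH2:7]CC1CCCC1`. As drawn, from left to right, this step is an uncatalysed transfer of two hydrogens from an alcohol to an imine. H6-C7 and H9-N5 form; H6-C6 and O9-H9 break. C6-O9 gains double-bond character and C7-N5 drops to a single bond.

From these structures one would expect two transfers of different character. H9 should move as a proton from O9 to N5, and that motion should be cheap. The forecaster reasoned that H6 would leave C6 as a hydride, and that this would be the expensive part. The forecaster concluded that H9-N5 would change before H6-C6, on a path of two stages through a single transition state. The forecaster reasoned that nothing in these structures would give strong polarisation or stabilisation. The forecaster guessed a figure for the barrier from that. The forecaster judged that taking the two hydrogens off the alcohol would be uphill and only partly repaid by saturating the imine. That balance should keep the transition state near the middle of the path.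

Barriers are counted from the complex of the two partners; unless something else is named they are given in electronic energy, in the gas phase, at B3LYP-D3(BJ)/def2-SVP. The bond orders are of Wiberg's kind, in the IAO basis. Where does the transition state lie? The transition state lies at 45% of the stretch of the path in which the bonds change. How high does it stand? The calculation yields a barrier in electronic energy above the complex of the two partners at ωB97M-V/def2-TZVP//B3LYP-D3(BJ)/def2-SVP in the gas phase that comes to 39.4 kcal/mol; beside it stands a barrier in electronic energy above the complex of the two partners at B3LYP-D3(BJ)/def2-SVP in the gas phase that comes to 34.0 kcal/mol. The blind forecast of 36.0 kcal/mol for the barrier in electronic energy above the complex of the two partners at B3LYP-D3(BJ)/def2-SVP in the gas phase came out 2.0 kcal/mol too high, which counts as a hit.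

How do H9-N5 and H6-C6 compare at that saddle point? At the transition state, H9-N5 is further along than H6-C6. The blind forecast that H9-N5 would change before H6-C6 along the path has the numbers leaning in its favour: they put H9-N5 ahead, though not by enough on every measure for a firm call. And the four bonds as a whole? The blind forecast that the transition state would be central holds: the four forming and breaking bonds have made 51% of their change in bond order at the transition state, on average: by that measure (under 40% early, over 60% late) it is central; where it lies on the way, in per cent of the stretch, is another measure.

Where do H9 and H6 stand a little further on? 52% into the stretch of the path in which the bonds change, the electronic energy at B3LYP-D3(BJ)/def2-SVP in the gas phase stands at 33.0 kcal/mol above the complex of the two partners; H6-C7 is 1.43 Å long (bond order 0.45), H9-N5 is 1.07 Å long (0.71), H6-C6 is 1.36 Å long (0.47), O9-H9 is 1.49 Å long (0.18). On the shape of the path, the blind forecast that the path would run in two stages does not hold: the path runs in one stage.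

How much of H6-C6 and O9-H9 is left towards the close of the stretch? 94% into the stretch of the path in which the bonds change, the electronic energy at B3LYP-D3(BJ)/def2-SVP in the gas phase stands at 15.5 kcal/mol above the complex of the two partners; H6-C7 is 1.13 Å long (bond order 0.85), H9-N5 is 1.02 Å long (0.86), H6-C6 is 1.87 Å long (0.08), O9-H9 is 1.82 Å long (0.05). At 94% of that stretch the path is not yet at its end: the energy there lies 6.7 kcal/mol above the minimum at the product end of the path. The calculation gives a reaction energy in electronic energy between the minima at the two ends of the path at B3LYP-D3(BJ)/def2-SVP in the gas phase that comes to 8.8 kcal/mol.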